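`Fc1cc(F)cc([C:5](=[O:6])[SiH3:4])c1`

Start with what sits on C5. It carries O6 through a double bond, the silyl group through Si4, and an aryl ring with two fluorines, both meta to C5. O6 has no other neighbour, and Si4 has three hydrogens besides C5.

The step as drawn: `Fc1cc(F)cc([C:5](=[O:6])[SiH3:4])c1>>Fc1cc(F)cc([C:5][O:6][SiH3:4])c1`.

As drawn, from left to right, this step is a 1,2-shift of silicon from carbon to oxygen in an acylsilane.

Reading the two sides against each other: Si4-C5 breaks, Si4-O6 forms, and C5-O6 drops to a single bond. On the right, C5 keeps just two neighbours, the ring and O6.

Now the expectation from the structures alone. The forecaster reasoned that silicon would gain a much stronger bond to oxygen than the one it gives up to carbon. It expected that gain to be opposed by the loss of the carbon-oxygen double bond and by a new carbene centre at C5. The forecaster thought the lone pair on O6 and the ring would ease that centre, but it still expected a product clearly uphill of the acylsilane. The forecaster judged that the two fluorines would act by induction and would slightly disfavour the centre at C5. The forecaster pictured silicon bridging C5 and O6 at the saddle point, with the carbonyl already largely broken. It expected that saddle point to lie above the product.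

Convention for these notes: the level is ωB97M-V/def2-TZVP//B3LYP-D3(BJ)/def2-SVP in the gas phase and the energies are given in electronic energy, unless something else is named; a barrier is counted from the reactant at its lowest located minimum.

The calculation finds a barrier in electronic energy above the reactant at its lowest located minimum at ωB97M-V/def2-TZVP//B3LYP-D3(BJ)/def2-SVP in the gas phase that comes to 29.2 kcal/mol. The blind forecast of 33.0 kcal/mol for the barrier in electronic energy above the reactant at its lowest located minimum at ωB97M-V/def2-TZVP//B3LYP-D3(BJ)/def2-SVP in the gas phase came out 3.8 kcal/mol too high.

Now the kinds of energy, one at a time. Next in line comes a barrier in electronic energy with zero-point energy above the reactant at its lowest located minimum at ωB97M-V/def2-TZVP//B3LYP-D3(BJ)/def2-SVP in the gas phase that comes to 28.8 kcal/mol. Then there is a barrier in enthalpy above the reactant at its lowest located minimum at ωB97M-V/def2-TZVP//B3LYP-D3(BJ)/def2-SVP in the gas phase that comes to 28.3 kcal/mol. The first free-energy figure is a barrier in free energy (harmonic, 1 atm) above the reactant at its lowest located minimum at ωB97M-V/def2-TZVP//B3LYP-D3(BJ)/def2-SVP in the gas phase that comes to 29.5 kcal/mol. The other standard state gives a barrier in free energy (harmonic, 1 M) above the reactant at its lowest located minimum at ωB97M-V/def2-TZVP//B3LYP-D3(BJ)/def2-SVP in the gas phase that comes to 29.5 kcal/mol.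

The treatment of low modes after Grimme gives each vibration an entropy between that of a harmonic oscillator and that of a free rotor, closer to the rotor the softer the vibration, while zero-point energy and enthalpy stay harmonic. With that treatment there is a barrier in free energy (low modes after Grimme, 1 atm) above the reactant at its lowest located minimum at ωB97M-V/def2-TZVP//B3LYP-D3(BJ)/def2-SVP in the gas phase that comes to 29.2 kcal/mol. Its partner for the other standard state is a barrier in free energy (low modes after Grimme, 1 M) above the reactant at its lowest located minimum at ωB97M-V/def2-TZVP//B3LYP-D3(BJ)/def2-SVP in the gas phase that comes to 29.2 kcal/mol.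

So far the count has run from the reactant at its lowest located minimum. The reactant end of the path is a starting point of its own. From there the calculation records a barrier in electronic energy above the minimum at the reactant end of the path at ωB97M-V/def2-TZVP//B3LYP-D3(BJ)/def2-SVP in the gas phase that comes to 29.2 kcal/mol.

Last, where the step leads, to `Fc1cc(F)cc([C]O[SiH3])c1`. The step has a reaction energy of 26.3 kcal/mol in electronic energy between the separate, relaxed molecules of the two sides at ωB97M-V/def2-TZVP//B3LYP-D3(BJ)/def2-SVP in the gas phase. The path shows a reaction energy of 26.3 kcal/mol in electronic energy between the minima at the two ends of the path at ωB97M-V/def2-TZVP//B3LYP-D3(BJ)/def2-SVP in the gas phase. The calculation also has a reaction energy of 32.8 kcal/mol in electronic energy between the minima at the two ends of the path at B3LYP-D3(BJ)/def2-SVP in the gas phase. The blind forecast of 23.0 kcal/mol for the reaction energy in electronic energy between the separate, relaxed molecules of the two sides at ωB97M-V/def2-TZVP//B3LYP-D3(BJ)/def2-SVP in the gas phase came out 3.3 kcal/mol too low.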